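`Br[C:3]([CH:8]=[CH2:7])=[CH2:1].CC[CH:4]=[O:2]>>CC[C@@H:4]1[CH2:7][CH:8]=[C:3](Br)[CH2:1][O:2]1`

`Br[C:3]([CH:8]=[CH2:7])=[CH2:1].C1CC1[CH:4]=[O:2]>>Br[C:3]1=[CH:8][CH2:7][C@H:4](C2CC2)[O:2][CH2:1]1`

One class holds both reactions shown: taken from left to right as drawn, either one is a hetero-Diels-Alder reaction of a diene with a heterodienophile.

The one change between the two reactions is the group on C4: an ethyl group in the ethyl member, a cyclopropyl group in the cyclopropyl member. The left-hand side of each reaction holds two molecules: a diene that carries bromine on C3, with double bonds C3-C1 and C7-C8, and an aldehyde, whose carbonyl group is C4-O2. The right-hand side holds one molecule, a six-membered ring with one oxygen atom. Its ring atoms run O2, C1, C3, C8, C7, C4 and back to O2. Two bonds are new on the right-hand side: C7-C4 forms between one end of the diene and the carbonyl carbon, and C1-O2 forms between the other end of the diene and the carbonyl oxygen. Three double bonds are gone: C3-C1, C7-C8 and C4-O2 each drop to a single bond. C8-C3, a single bond on the left-hand side, rises to a double bond. On both sides the changed group stands directly on C4, an atom whose bonds change: on the left-hand side C4 is the carbonyl carbon, and on the right-hand side it is the ring carbon between C7 and O2.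

In the solvent model no structure is relaxed again: reactants and products stand as optimised in the gas phase; neither the kind of energy nor the level changes: each number is an electronic reaction energy at B3LYP-D3(BJ)/def2-SVP; which member has the lower, that is the more negative, reaction energy is said only for differences above 1.0 kcal/mol; one definition serves both members: right-hand side less left-hand side, taken between the separate, relaxed molecules of the two sides. In the gas phase the ethyl member shows a reaction energy of -27.3 kcal/mol, the cyclopropyl member one of -24.2 kcal/mol, so that the ethyl member lies 3.1 kcal/mol lower. Taken in a conductor-like polarizable continuum model of toluene, the reaction energy is -25.7 kcal/mol in the ethyl member's case and -23.0 kcal/mol in the cyclopropyl member's: a difference of 2.7 kcal/mol, and the ethyl member lies lower. On paper, the cyclopropyl member's reaction forwards and the ethyl member's backwards add up to an exchange, whose energy is the cyclopropyl member's reaction energy less the ethyl member's. The ethyl member's reaction energy shifts by +1.6 kcal/mol between the gas phase and the conductor-like model of toluene; the cyclopropyl member's shifts by +1.2 kcal/mol; the difference between the two changes by 0.4 kcal/mol, from +3.1 kcal/mol to +2.7 kcal/mol. In this class, where 479 pairs of 470 reactions are counted, one reaction energy shifts by 1.1 kcal/mol and a pair's difference by 0.3 kcal/mol (median sizes); in eight pairs out of ten the difference changes by 0.7 kcal/mol at most; 337 pairs can be ranked in the gas phase, and in the conductor-like model of toluene the ranking is unchanged in 324, reversed in none and lost, as too close, in 13; that count includes this pair. Looking ahead to the next pair of this class, the difference in the conductor-like model of toluene can be put equal to the one in the gas phase, a rule that is off by 0.7 kcal/mol or less eight times out of ten; of the 337 ranked pairs the ranking survives in 324; single reaction energies are shifted at least twice as much, 1.1 kcal/mol against 0.3 kcal/mol in the median; whether the continuum model is right in itself, these counts do not say. For this pair the rule is off by 0.4 kcal/mol, a miss within the 0.7 kcal/mol that covers eight pairs in ten; the ranking is the same both times: the ethyl member lies lower in the gas phase and in the conductor-like model of toluene.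

How often such an estimate holds was counted on some computed cases of the class; for further cases it may hold less often.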